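`CC(C)[CH2:5][C:9][O:7]C`

A methoxy group sits on the divalent carbon C9, and an isopropyl group sits on its one carbon neighbour, C5, in the step `CC(C)[CH2:5][C:9][O:7]C>>CC(C)/[CH:5]=[CH:9]\[O:7]C`. The step drawn here, read from left to right, is a 1,2-shift of hydrogen in a singlet carbene. In the reactant, C9 has two neighbours, O7 and C5, and bears no hydrogen. O7 links C9 to a methyl group, and that methyl group is all that lies beyond the oxygen. C5 is a methylene carbon: it bears H5, a second hydrogen that carries no label, the isopropyl group and C9. The branching carbon of the isopropyl group stands directly on C5, with one hydrogen and two methyl groups of its own. Reactant and product hold the same atoms, and no second molecule stands on either side of the arrow. Neither structure contains a ring.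

One hydrogen changes carbon as drawn, and that hydrogen is H5, passing between two adjacent atoms. The H5-C5 bond breaks and the H5-C9 bond forms. C5-C9, a single bond in the reactant, rises to a double bond. The O7-C9 bond is drawn as a single bond on both sides of the arrow, and the methyl group on O7, the unnamed hydrogen on C5 and the isopropyl group keep their places. The product is an enol ether: C5 now bears one hydrogen and the isopropyl group, C9 bears the former H5 and the methoxy group, and the new double bond between them is drawn with the methoxy and isopropyl groups on the same side.

Gas phase, electronic energies, barriers from the reactant at its lowest located minimum; the geometries come from B3LYP-D3(BJ)/def2-SVP. +0.9 kcal/mol: by so much this step's barrier moves from B3LYP-D3(BJ)/def2-SVP, 20.3 kcal/mol, to B3LYP-D3(BJ)/def2-TZVP, 21.2 kcal/mol. Over 117 steps of the class, computed alike, that change has a median of +1.0 kcal/mol; its middle eight tenths run from +0.3 kcal/mol to +1.8 kcal/mol: this step lies inside that span. The barrier at B3LYP-D3(BJ)/def2-SVP with the class's median added came within 0.8 kcal/mol of the barrier at B3LYP-D3(BJ)/def2-TZVP in eight of ten or more of these steps: allow for as much on a next step of the class. On this step itself 20.3 kcal/mol with the median added gives 21.3 kcal/mol, 0.1 kcal/mol from the 21.2 kcal/mol at B3LYP-D3(BJ)/def2-TZVP: within that allowance; with nothing added the two barriers lie 0.9 kcal/mol apart; this step is one of the 117 steps counted.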